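Student: When `[H]/[O+]=[C-]\C` meets `C=C/N=C\C`, what actually happens to the bonds on the way to `C=C(/N=C\C)C(C)O`, and how high is the hill?

Let us begin with what the drawings show. In `[H]/[O+:1]=[C-:5]\C` the carbon C5 carries a formal negative charge, a methyl group and a bond to O1. O1 in turn carries a formal positive charge and a hydrogen atom. In `C=[CH:3]/N=C\C` the carbon C3 holds the hydrogen H3. One neighbour of C3 is a terminal methylene end, drawn with a double bond to it. The other neighbour is a nitrogen atom, which is itself doubly bonded to a carbon bearing a methyl group.

Now compare with the product, `C=[C:3](/N=C\C)[CH:5](C)[OH:1]`. There C5 is bonded to C3 and also to the former H3, while C3 has given up H3. So C5-H3 forms, C5-C3 forms and C3-H3 breaks. C5 has placed itself between C3 and its hydrogen. O1 ends as a plain hydroxyl group on C5, and the formal charges are gone. The atoms C3, H3 and C5 make up a three-membered ring at the transition state, with O1 outside it.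

That leaves several things open. Where on the path does the transition state lie? How far has each of the three bonds come there? Does the path run through one stage or several? And how high is the barrier?

Two conventions come before any numbers. For the bonds, by bond order is meant the Wiberg bond order in the IAO basis, by charge the IAO charge. For the energies, the level is B3LYP-D3(BJ)/def2-SVP in the gas phase and the energies are given in electronic energy, unless something else is named; a barrier is counted from the complex of the two partners.

Look at the reactant end of the path, and watch how far C5 stands from H3 and from C3. 1% into the stretch of the path in which the bonds change, the electronic energy at B3LYP-D3(BJ)/def2-SVP in the gas phase stands at 8.7 kcal/mol above the complex of the two partners; C5-H3 is 2.03 Å long (bond order 0.06), C5-C3 is 2.88 Å long (0.04), C3-H3 is 1.10 Å long (0.87).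

The next place to look is the top of the path, with the same three distances in view. The transition state comes at 52% of the stretch of the path in which the bonds change. 52% into the stretch of the path in which the bonds change, the electronic energy at B3LYP-D3(BJ)/def2-SVP in the gas phase stands at 20.6 kcal/mol above the complex of the two partners; C5-H3 is 1.25 Å long (bond order 0.57), C5-C3 is 2.36 Å long (0.35), C3-H3 is 1.39 Å long (0.35).

Which of the bonds has come further at that top? In the calculation, at the transition state, C5-H3 is further along than C5-C3. Likewise, at the transition state, C5-C3 is less advanced than C3-H3. As for the character of the saddle point, judged by how far the bond changes have come, the transition state is central.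

Is there a resting place anywhere along the way? On this point, the path runs in one stage.

That brings us to your last question, the height. The path's own top corresponds to a barrier of 20.6 kcal/mol in electronic energy above the complex of the two partners at B3LYP-D3(BJ)/def2-SVP in the gas phase. Energies evaluated again on the same geometries yield a barrier of 27.3 kcal/mol in electronic energy above the complex of the two partners at ωB97M-V/def2-TZVP//B3LYP-D3(BJ)/def2-SVP in the gas phase.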